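`O=[C:1]([N:5]=[N+:3]=[N-:2])[C:4]1(c2ccc(Cl)cc2)CC1`

The carbonyl carbon C1 of `[N-:2]=[N+:3]=[N:5][C:1](=O)[C:4]1(c2ccc(Cl)cc2)CC1` carries three substituents: the carbonyl oxygen, the azide nitrogen N5 and the ring carbon C4. The azide group is a chain of three nitrogen atoms, N5, N3 and N2, drawn with a positive formal charge on the central N3 and a negative formal charge on the terminal N2. N5 has two neighbours, C1 and N3. C4, next to the carbonyl group, has four carbon neighbours: C1, the attachment carbon of a para-chlorophenyl group and two methylene carbons. The ring that holds C4 is a cyclopropane. Its three carbon atoms are the substituted carbon and the two methylene groups. The chlorine atom stands on the aryl ring, opposite the link to the cyclopropane. With the atoms labelled, the starting material reads `O=[C:1]([N:5]=[N+:3]=[N-:2])[C:4]1(c2ccc(Cl)cc2)CC1`, and the whole reaction reads `O=[C:1]([N:5]=[N+:3]=[N-:2])[C:4]1(c2ccc(Cl)cc2)CC1>>[N:2]#[N:3].O=[C:1]=[N:5][C:4]1(c2ccc(Cl)cc2)CC1`.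

At the reacting atoms, C4-N5 forms, while C4-C1 and N5-N3 break in the same step. C4 thus moves from carbon to nitrogen, and two bonds are lost. C1-N5 rises to a double bond, and C1 keeps its oxygen. N2 and N3 depart as dinitrogen, `N#N`, in which they share a triple bond. The organic product is the isocyanate `O=[C:1]=[N:5][C:4]1(c2ccc(Cl)cc2)CC1`, with a linear chain of oxygen, C1 and N5 drawn with two double bonds. This chain is attached through N5 to C4. The para-chlorophenyl group and both methylene carbons stay on C4, so the cyclopropane ring remains intact in the product, now bearing the isocyanate group where the starting material bore the carbonyl azide unit.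

As drawn, this reaction is a Curtius rearrangement; a card of that class is counted over 58 such reactions that we have computed ourselves, each with a path that joins its two ends; all of them start from an acyl azide in which a tertiary carbon shifts (Curtius). A barrier counts from the minimum at the reactant end of the path; all energies are electronic, at ωB97M-V/def2-TZVP//B3LYP-D3(BJ)/def2-SVP in the gas phase. From 28.1 kcal/mol to 31.1 kcal/mol run the middle eight tenths of the card's barriers; the median of all is 29.3 kcal/mol. How far such an estimate carries, the members show: left out in turn and given the median of the others, they are missed by 1.0 kcal/mol on the mean; for 95% of them the estimate lies within two kcal/mol. This reaction's own estimate, made without it, is 29.3 kcal/mol. Computed for this reaction itself, the barrier is 29.6 kcal/mol. This barrier lies inside the span in which eight of ten of the card's barriers lie. At 0.3 kcal/mol too low, the estimate's miss is smaller than the card's mean error of 1.0 kcal/mol. At the saddle point, for C4-N5 eight of ten of the card's reactions have 2.16 Å to 2.27 Å, the card estimates 2.23 Å, and the calculation gives 2.17 Å; for C4-C1 eight of ten of the card's reactions have 1.57 Å to 1.67 Å, the card estimates 1.63 Å, and the calculation gives 1.58 Å; for N5-N3 eight of ten of the card's reactions have 1.77 Å to 1.81 Å, the card estimates 1.79 Å, and the calculation gives 1.77 Å. By how far its bonds have changed, this is an early transition state.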